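I start at the reactant end of the path, with the structures as drawn: `c1ccc(C/[CH:4]=[CH:2]\[CH2:3][SiH3:9])cc1>>c1ccc(C[C@H:4]([SiH3:9])[CH:2]=[CH2:3])cc1`. I read the left side atom by atom. A phenyl ring carries a methylene group, and that methylene group sits on C4. C4 is double-bonded to C2. C2 is singly bonded to C3, and C3 holds the silyl group through Si9. Now the right side. Si9 sits on C4. C4 still holds the methylene group and the phenyl ring beyond it. C2 and C3 are now joined by the double bond, and C3 has become a methylene end. C4 carries four different groups there, and the drawing fixes one configuration at it. The step drawn here, read from left to right, is a 1,3-silyl shift of an allylsilane.

I commit to the bookkeeping. One bond forms: Si9-C4. One bond breaks: Si9-C3. C2-C4 drops to a single bond. C3-C2 rises to a double bond. The silyl group moves from one end of the three-carbon chain C3, C2, C4 to the other end. The phenyl ring and its methylene group stay as drawn on both sides.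

I want numbers now, so I fix what they mean. The level is B3LYP-D3(BJ)/def2-SVP in the gas phase and the energies are given in electronic energy, unless something else is named; a barrier is counted from the minimum at the reactant end of the path. Bond orders are Wiberg bond orders in the IAO basis and charges are IAO charges.

I fix my eye on Si9 and on its two carbons, C3 and C4. At 1% of the stretch of the path in which the bonds change the electronic energy at B3LYP-D3(BJ)/def2-SVP in the gas phase is 20.1 kcal/mol above the minimum at the reactant end of the path, with Si9-C4 at 2.78 Å (bond order 0.05), Si9-C3 at 1.93 Å (0.84).

I keep Si9 in view and walk on. Where does the transition state lie? The transition state lies at 50% of the stretch of the path in which the bonds change. How high is it? The calculation finds a barrier in electronic energy above the minimum at the reactant end of the path at B3LYP-D3(BJ)/def2-SVP in the gas phase that comes to 51.7 kcal/mol. Beside it I set a barrier in electronic energy above the minimum at the reactant end of the path at ωB97M-V/def2-TZVP//B3LYP-D3(BJ)/def2-SVP in the gas phase that comes to 49.9 kcal/mol. How far have the bond changes come at that saddle point? Judged by how far the bond changes have come at the transition state, 50% on average (under 40% early, over 60% late), the transition state is central; the per cent of the stretch says where it lies on the way, which is another measure. Along the path the bonds change in one stage.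

I go on along the path and turn back to Si9-C4 and Si9-C3. At 75% of the stretch of the path in which the bonds change the electronic energy at B3LYP-D3(BJ)/def2-SVP in the gas phase is 41.3 kcal/mol above the minimum at the reactant end of the path, with Si9-C4 at 2.14 Å (bond order 0.61), Si9-C3 at 2.58 Å (0.09). At 75% of that stretch the path is not yet at its end: the energy there lies 37.8 kcal/mol above the minimum at the product end of the path. The step carries a reaction energy in electronic energy between the minima at the two ends of the path at B3LYP-D3(BJ)/def2-SVP in the gas phase that comes to 3.5 kcal/mol.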